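The bonds to be made in `CO/[CH:6]=[CH:9]/[CH:5]=[CH2:7].CO/[CH:4]=[CH:8]/C=O>>CO[C@H:6]1[CH:9]=[CH:5][CH2:7][C@H:8](C=O)[C@H:4]1OC` are C7-C8 and C6-C4. Each joins an end of the chain of C6, C9, C5 and C7 to one alkene carbon of the other molecule. The remaining changes lie in the drawn double bonds: C7-C5, C9-C6 and C8-C4 each drops to a single bond, and C5-C9 rises to a double bond. The diene `[CH2:7]=[CH:5]/[CH:9]=[CH:6]/OC` carries a methoxy group on C6 and ends in the methylene carbon C7; the dienophile `CO/[CH:4]=[CH:8]/C=O` bears a methoxy group on C4 and a formyl group on C8. The product `CO[C@H:4]1[C@@H:6](OC)[CH:9]=[CH:5][CH2:7][C@@H:8]1C=O` has a six-membered ring of C6, C9, C5, C7, C8 and C4, and its one carbon-carbon double bond is C5-C9.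

The step drawn here, read from left to right, is a Diels-Alder reaction.

The saddle point and the minima on both sides were optimised at B3LYP-D3(BJ)/def2-SVP in the gas phase. At that saddle point the reacting atoms form a ring of six atoms, and the transition state is exo, with the formyl group s-cis to the C8-C4 double bond. Two questions stay open. How much energy does it take to reach this saddle point from the separated molecules, and how much does the reaction release? And how far do those numbers differ when other levels are applied to the same structures?

In what comes next, unless the sentence names something else, read every energy as electronic energy at B3LYP-D3(BJ)/def2-SVP in the gas phase and every barrier as measured from the separated molecules. Reaching the saddle point costs a barrier of 17.8 kcal/mol at B3LYP-D3(BJ)/def2-SVP in the gas phase, in electronic energy, above the separated molecules. Passing from the reactants to the product comes with a -28.6 kcal/mol reaction energy at B3LYP-D3(BJ)/def2-SVP in the gas phase, in electronic energy, between the separate, relaxed molecules of the two sides.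

A single point on those structures gives the step a barrier of 28.6 kcal/mol at B3LYP/6-31G(d)//B3LYP-D3(BJ)/def2-SVP in the gas phase, in electronic energy, above the separated molecules. Its two sides are separated by a -19.8 kcal/mol reaction energy at B3LYP/6-31G(d)//B3LYP-D3(BJ)/def2-SVP in the gas phase, in electronic energy, between the separate, relaxed molecules of the two sides. Going from B3LYP-D3(BJ)/def2-SVP to B3LYP/6-31G(d)//B3LYP-D3(BJ)/def2-SVP, in electronic energy in the gas phase, raises the barrier, counted from the separated molecules, by 10.8 kcal/mol.

Another single point on those structures gives the step a barrier of 23.9 kcal/mol at ωB97M-V/def2-TZVP//B3LYP-D3(BJ)/def2-SVP in the gas phase, in electronic energy, above the separated molecules. The reaction itself comes out with a -31.8 kcal/mol reaction energy at ωB97M-V/def2-TZVP//B3LYP-D3(BJ)/def2-SVP in the gas phase, in electronic energy, between the separate, relaxed molecules of the two sides. Going from B3LYP-D3(BJ)/def2-SVP to ωB97M-V/def2-TZVP//B3LYP-D3(BJ)/def2-SVP, in electronic energy in the gas phase, raises the barrier, counted from the separated molecules, by 6.1 kcal/mol.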